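Start with the bonds, and read them off the reaction as drawn: `Clc1cccc([N:6]=[N+:7]=[N-:1])c1.CO/[CH:8]=[CH:3]/C>>CO[C@H:8]1[N:6](c2cccc(Cl)c2)[N:7]=[N:1][C@@H:3]1C`. Two new bonds have to be made, N6-C8 and N1-C3. What else changes in the drawing? C8-C3 drops to a single bond, and N6-N7 drops to a single bond. Now, which atom carries what? N6 is the azide nitrogen that holds the chlorinated benzene ring, C8 holds the methoxy group and C3 holds the methyl group. Walk round N6, N7, N1, C3 and C8 and you have a ring of five atoms in the product.

As drawn, from left to right, this step is a 1,3-dipolar cycloaddition of an azide to an alkene.

You will often hear people quote "the barrier" of a step like this one. Which number do they mean? What kind of energy is it, counted from where, at what level and in what medium? And how far does the figure move when you change one of those choices? Let us fix the choices before we quote anything. Unless something else is named, an energy here is an electronic energy at ωB97M-V/def2-TZVP on geometries from B3LYP-D3(BJ)/def2-SVP in the gas phase and a barrier is counted from the separated molecules. With that settled, the calculation gives a barrier of 18.9 kcal/mol in electronic energy above the separated molecules at ωB97M-V/def2-TZVP//B3LYP-D3(BJ)/def2-SVP in the gas phase.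

Now keep the structures and change the level. What does each level make of them? On the geometries optimised at B3LYP-D3(BJ)/def2-SVP, the saddle point's and those of the minima on both sides, the barrier in electronic energy above the separated molecules in the gas phase comes to 11.9 kcal/mol at B3LYP-D3(BJ)/def2-SVP, 17.4 kcal/mol at B3LYP/6-31G(d), 17.9 kcal/mol at M06-2X/6-311+G(d,p), 16.4 kcal/mol at ωB97X-D/def2-SVP and 18.9 kcal/mol at ωB97M-V/def2-TZVP. How far does each one stand from the level that supplied the geometries? Take them one at a time. Set against B3LYP-D3(BJ)/def2-SVP, B3LYP/6-31G(d)//B3LYP-D3(BJ)/def2-SVP raises the barrier, counted from the separated molecules, by 5.5 kcal/mol; both barriers are in electronic energy in the gas phase. Next, set against B3LYP-D3(BJ)/def2-SVP, M06-2X/6-311+G(d,p)//B3LYP-D3(BJ)/def2-SVP raises the barrier, counted from the separated molecules, by 6.0 kcal/mol; both barriers are in electronic energy in the gas phase. Then, set against B3LYP-D3(BJ)/def2-SVP, ωB97X-D/def2-SVP//B3LYP-D3(BJ)/def2-SVP raises the barrier, counted from the separated molecules, by 4.5 kcal/mol; both barriers are in electronic energy in the gas phase.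

What about the medium? Here you go back to the level of the geometries and place a continuum around the molecules. At B3LYP-D3(BJ)/def2-SVP, in electronic energy, a conductor-like polarizable continuum model of acetonitrile in place of the gas phase moves the barrier, counted from the separated molecules, by 0.6 kcal/mol: the two values count as about the same. Now keep the solvent and swap the treatment. At B3LYP-D3(BJ)/def2-SVP, in electronic energy, the SMD (solvation model based on density) continuum model of acetonitrile in place of the gas phase lowers the barrier, counted from the separated molecules, by 1.2 kcal/mol. Next comes a second solvent, treated in the same two ways. At B3LYP-D3(BJ)/def2-SVP, in electronic energy, a conductor-like polarizable continuum model of toluene in place of the gas phase moves the barrier, counted from the separated molecules, by 0.4 kcal/mol: the two values count as about the same. At B3LYP-D3(BJ)/def2-SVP, in electronic energy, the SMD (solvation model based on density) continuum model of toluene in place of the gas phase lowers the barrier, counted from the separated molecules, by 1.3 kcal/mol.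

And where does the step lead, once the ring is closed? The path ends with a -22.9 kcal/mol reaction energy in electronic energy between the minima at the two ends of the path at B3LYP-D3(BJ)/def2-SVP in the gas phase. The step shows a -28.8 kcal/mol reaction energy in electronic energy between the minima at the two ends of the path at ωB97M-V/def2-TZVP//B3LYP-D3(BJ)/def2-SVP in the gas phase.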